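Reading the groups off `C[C@:1]1(c2ccccc2F)[CH2:7][C:8](=O)[O:9]1>>C[C:1](c1ccccc1F)=[O:9].O=[C:8]=[CH2:7]`: C1 carries a methyl group and an ortho-fluorophenyl group, C7 is a methylene with its two hydrogens, C8 is the carbonyl carbon with its unlabelled oxygen, and O9 is the ester oxygen. The step drawn here, read from left to right, is a [2+2] cycloreversion of a beta-lactone to a ketene and a carbonyl compound.

The reactant has one four-membered ring, the lactone, next to the benzene ring of the aryl group. Read round the lactone ring: C1 to C7, C7 to C8, C8 to O9, O9 back to C1, all four drawn as single bonds. C1 has no hydrogen: its four neighbours are the methyl carbon, the aryl carbon, C7 and O9, and the drawing gives it a defined configuration. On the aryl group the fluorine stands on the ring carbon next to the one bonded to C1. C8 has three neighbours, C7, O9 and the carbonyl oxygen, and no hydrogen.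

Two bonds of the ring break in this step, C7-C1 and O9-C8, and these two share no atom. The other two ring bonds remain, and each rises to a double bond: C7-C8 and C1-O9. No hydrogen changes place, and the methyl group, the aryl group and the carbonyl oxygen on C8 stay on their atoms.

New on the right are two separate molecules: an aryl methyl ketone, `C[C:1](=[O:9])c1ccccc1F`, whose C1 now bears a double bond to O9 and is no stereocentre, and ketene, `[CH2:7]=[C:8]=O`, whose C8 bears double bonds to C7 and to its oxygen.

In this class one molecule passes through the saddle point; level, geometries and harmonic frequencies: B3LYP-D3(BJ)/def2-SVP, gas phase; both barriers count from the reactant at its lowest located minimum. Zero-point energy is what a molecule's vibrations keep at absolute zero; a barrier takes in its change from starting point to saddle point. 48.7 kcal/mol in electronic energy, 45.8 kcal/mol with zero-point energy: a correction of -2.9 kcal/mol. Four in five of 166 counted reactions of the class show a correction from -3.5 kcal/mol to -2.6 kcal/mol, median -3.0 kcal/mol. A margin of 0.5 kcal/mol around the electronic barrier less 3.0 kcal/mol took in at least four in five of these reactions: keep it for a further reaction. What the median correction gives here, 45.7 kcal/mol, misses the computed 45.8 kcal/mol by 0.1 kcal/mol: inside the margin.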